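Let us put the reactant on the board, `C=[CH:2][C:6]#[C:4][NH2:3]`, and read what surrounds the reacting atoms. C2 is a vinylic carbon: it carries H2, it is double-bonded to a terminal methylene group, and it is singly bonded to C6. C6 is one end of a triple bond whose other end, C4, carries the amino nitrogen N3. Next to it we draw the product, `C=[C:2]=[CH:6][C-:4]=[NH2+:3]`. Here the former H2 sits on C6. C2 has become the middle carbon of a cumulated pair of double bonds, C4 carries a formal negative charge, and N3 a formal positive one.

The bookkeeping comes next. C2-H2 breaks and C6-H2 forms. C2-C6 rises to a double bond, C4-C6 drops to a single bond, and N3-C4 rises to a double bond. C2 and C6 are direct neighbours, so the hydrogen moves between two atoms that are themselves bonded. At the transition state C2, C6 and H2 form a three-membered ring, and N3-C4 lies outside that ring.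

What would one say from the drawings alone? The forecaster pictured a bridged hydrogen partly bonded to both carbons at once, and it reasoned that the two bonds to H2 would therefore change together. The forecaster judged a separated charge pair to be costly beside the neutral reactant, so it expected a late transition state. The forecaster thought that no hidden intermediate or plateau should appear, so the path would run in one stage. A shift of this kind should be intrinsically expensive, and the forecaster expected the cost of the product to add to the barrier.

Now we walk the path itself, and two conventions go on the board beforehand. On energies, barriers are counted from the minimum at the reactant end of the path; unless something else is named they are given in electronic energy, in the gas phase, at B3LYP-D3(BJ)/def2-SVP. On the electronic bookkeeping, the charges are IAO charges and the bond orders are of Wiberg's kind, in the IAO basis.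

We begin near the reactant end and look at where H2 stands relative to its two carbons: 7% into the stretch of the path in which the bonds change, the electronic energy at B3LYP-D3(BJ)/def2-SVP in the gas phase stands at 33.3 kcal/mol above the minimum at the reactant end of the path; C6-H2 is 1.80 Å long (bond order 0.04), C2-H2 is 1.12 Å long (0.84).

From there we keep our eyes on the same two distances and move to the top of the profile. The calculation gives a barrier of 67.2 kcal/mol in electronic energy above the minimum at the reactant end of the path at B3LYP-D3(BJ)/def2-SVP in the gas phase. Recomputed on the same geometry, the climb comes out as a barrier of 69.5 kcal/mol in electronic energy above the minimum at the reactant end of the path at ωB97M-V/def2-TZVP//B3LYP-D3(BJ)/def2-SVP in the gas phase. On the height, the blind forecast of 60.0 kcal/mol for the barrier in electronic energy above the minimum at the reactant end of the path at B3LYP-D3(BJ)/def2-SVP in the gas phase came out 7.2 kcal/mol too low.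

Where along the path does that summit sit? The blind forecast that the transition state would be late does not hold: judged by how far the bond changes have come, the transition state is central.

We then cross over and look at H2 again near the product end, once more asking about both of its carbon partners: 95% into the stretch of the path in which the bonds change, the electronic energy at B3LYP-D3(BJ)/def2-SVP in the gas phase stands at 46.7 kcal/mol above the minimum at the reactant end of the path; C6-H2 is 1.13 Å long (bond order 0.83), C2-H2 is 1.80 Å long (0.05).

Two questions remain on the board. As for the number of stages, the blind forecast that the path would run in one stage holds: along the path the bonds change in one stage. The sequence of the two bonds to H2: the forecast that the two bonds would change together along the path is left without a verdict here.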